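`C[CH:7](C)[N@H+:5](N)/C=[C-:9]/N`

A: C7-N5 has to break and C7-C9 has to form, in `C[CH:7](C)[N@H+:5](N)/C=[C-:9]/N>>C[CH:7](C)/[C:9](N)=C\[NH:5]N`.

B: Those are the only two bonds on the list? Then read me the left side.

A: N5 carries four substituents: a hydrogen, an amino group, the vinyl carbon, and C7, the central carbon of an isopropyl group. N5 bears the formal positive charge. The vinyl carbon has one hydrogen and is double-bonded to C9. C9 bears the formal negative charge and an amino group of its own.

B: And the right side?

A: The isopropyl group now stands on C9, beside the amino group there. N5 has kept its hydrogen and its amino group, and it is neutral as drawn. The carbon-carbon double bond is still there, between the same two carbons. The drawing has lost both formal charges.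

B: The isopropyl group changes its host, then, from N5 to C9, and one carbon links those two atoms. I have four questions. How high is the barrier? Where on the path does the transition state lie? Do the two bonds change together or one after the other? How many stages does the path have?

A: Two conventions come in here. Energies are given in electronic energy at B3LYP-D3(BJ)/def2-SVP in the gas phase, unless something else is named, and a barrier is counted from the minimum at the reactant end of the path. Bond orders are Wiberg bond orders in the IAO basis and charges are IAO charges.

B: Then walk me along the path. What is there to look at?

A: Look at the distances from C7 to N5 and to C9: at 26% of the stretch of the path in which the bonds change the electronic energy at B3LYP-D3(BJ)/def2-SVP in the gas phase is 37.1 kcal/mol above the minimum at the reactant end of the path, with C7-C9 at 2.51 Å (bond order 0.21), C7-N5 at 1.99 Å (0.54).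

B: Where is the top of the climb?

A: The transition state lies at 37% of the stretch of the path in which the bonds change, and judged by how far the bond changes have come, the transition state is central. The climb to it comes out as a 38.9 kcal/mol barrier in electronic energy above the minimum at the reactant end of the path at B3LYP-D3(BJ)/def2-SVP in the gas phase, and beside that stands a 45.3 kcal/mol barrier in electronic energy above the minimum at the reactant end of the path at ωB97M-V/def2-TZVP//B3LYP-D3(BJ)/def2-SVP in the gas phase.

B: Now the two bonds. Do they change together or one after the other?

A: C7-N5 reaches half of its change at 32% of the stretch of the path in which the bonds change, and C7-C9 reaches half of its change at 51% of that stretch.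

B: And the number of stages?

A: The path has a single stage.

B: Then take me to the last stretch. What do C7, N5 and C9 look like there?

A: Look again at the same two distances: at 99% of the stretch of the path in which the bonds change the electronic energy at B3LYP-D3(BJ)/def2-SVP in the gas phase is 18.3 kcal/mol below the minimum at the reactant end of the path, with C7-C9 at 1.79 Å (bond order 0.90), C7-N5 at 2.58 Å (0.02). At 99% of that stretch the path is not yet at its end: the energy there lies 37.1 kcal/mol above the minimum at the product end of the path. The calculation gives a reaction energy in electronic energy between the minima at the two ends of the path at B3LYP-D3(BJ)/def2-SVP in the gas phase that comes to -55.4 kcal/mol.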